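`CO[C@H:2]1[C:5](=O)[CH:6]=[C:3]1C`

Look at what hangs on this ring before asking what it does. The starting material is a four-membered carbon ring with a ketone in it. C2 is the saturated ring carbon, and it carries a methoxy group and one hydrogen. Its neighbours are the carbonyl carbon C5 on one side and C3 on the other, and C3 carries a methyl group. C6 has one hydrogen, a single bond to C5 and the ring double bond to C3. So the methoxy group sits right on one end of the bond between the saturated carbon and the carbonyl, and the methyl group sits on the alkene next door.

The step as drawn is `CO[C@H:2]1[C:5](=O)[CH:6]=[C:3]1C>>CO/[CH:2]=[C:3](/C)[CH:6]=[C:5]=O`. The step drawn here, read from left to right, is an electrocyclic ring opening of a cyclobutenone to a vinylketene.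

Which bonds have to change to get from left to right? C5-C2 breaks. C5-C6 rises to a double bond. C3-C2 rises to a double bond. C6-C3 drops to a single bond. One bond breaks and the other three change order. On the right the same atoms stand in an open chain: C2 with its methoxy group, then C3 with its methyl group, then C6, then C5 with its oxygen.

A chemist planning around this ring wants three things from such a step: how high the barrier is, where the top lies, and what shape the path has. From the structures alone one would expect the following. The forecaster reasoned that the electrons of the ring double bond and of the breaking bond would shift in a single concerted event. It expected one transition state and a path in one stage. The forecaster thought the methoxy group on C2 would act as a strong donor and lower the barrier. The methyl group on C3 was thought to give slight extra help. The forecaster expected a barrier below that of an unactivated four-ring opening. The forecaster argued that the ring bond would have to stretch considerably before the electrons reorganise, and it concluded that the transition state should be central.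

Time to turn to the calculation. What follows is electronic energy at B3LYP-D3(BJ)/def2-SVP in the gas phase wherever nothing else is named, with each barrier counted from the minimum at the reactant end of the path. By bond order is meant the Wiberg bond order in the IAO basis, by charge the IAO charge.

The bond to watch is C5-C2, the one that breaks. At 2% of the stretch of the path in which the bonds change the electronic energy at B3LYP-D3(BJ)/def2-SVP in the gas phase is 14.4 kcal/mol above the minimum at the reactant end of the path, with C5-C2 at 1.67 Å (bond order 0.84).

How high does the path go? For this ring the calculation finds a 33.5 kcal/mol barrier in electronic energy above the minimum at the reactant end of the path at B3LYP-D3(BJ)/def2-SVP in the gas phase. The second count comes out as a 36.4 kcal/mol barrier in electronic energy above the minimum at the reactant end of the path at ωB97M-V/def2-TZVP//B3LYP-D3(BJ)/def2-SVP in the gas phase. The blind forecast of 23.0 kcal/mol for the barrier in electronic energy above the minimum at the reactant end of the path at B3LYP-D3(BJ)/def2-SVP in the gas phase was 10.5 kcal/mol too low.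

Where along the path does the summit stand? The transition state lies at 55% of the stretch of the path in which the bonds change. And the ring bond itself? C5-C2 is half changed at 48% of that stretch. The blind forecast that the transition state would be central holds: judged by how far the bond changes have come, the transition state is central.

Now the shape of the whole climb. The forecast that the path would run in one stage holds: the path runs in one stage.

Past the summit, the same ring bond is the thing to look at once more. At 93% of the stretch of the path in which the bonds change the electronic energy at B3LYP-D3(BJ)/def2-SVP in the gas phase is 22.6 kcal/mol above the minimum at the reactant end of the path, with C5-C2 at 2.44 Å (bond order 0.12). The point at 93% of that stretch is not the path's end: its energy stands 30.5 kcal/mol above the minimum at the product end of the path. Overall the step shows a -7.9 kcal/mol reaction energy in electronic energy between the minima at the two ends of the path at B3LYP-D3(BJ)/def2-SVP in the gas phase.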